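In the reaction `O=[N+]([O-])[C:5](/[CH:10]=[CH:2]\[CH:1]=[CH2:9])=[C:3]=[O:8]>>O=[N+]([O-])[C:5]1=[CH:10][CH:2]=[CH:1][CH2:9][C:3]1=[O:8]`, a nitro group sits on C5, the terminal carbon of the ketene unit, and a chain of four carbons also starts at C5. The step drawn here, read from left to right, is a six-electron ring closure of a dienylketene to a cyclohexa-2,4-dienone.

The reactant is an open chain. C5 has three neighbours: the nitrogen of the nitro group, C3 of the ketene unit and C10 of the chain. The nitro group is drawn with a positive nitrogen and a negative oxygen, and its net formal charge is zero. C3 bears no hydrogen; it has a double bond to C5 and a double bond to O8. From C5 the chain runs to C10, and C10-C2 is a double bond drawn cis, with C5 and C1 on the same side. C2 is joined to C1 by a single bond, and C1-C9 is a terminal double bond. C10, C2 and C1 each bear one hydrogen, and C9 is a methylene end with two hydrogens.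

The step forms one bond: C3-C9 joins the ketene carbon to the methylene end. No bond breaks, and every hydrogen stays on its carbon. C5-C10 rises to a double bond, and C2-C1 rises to a double bond. C3-C5 drops to a single bond, C10-C2 drops to a single bond, and C1-C9 drops to a single bond. The product has a new six-membered carbon ring, made up of C3, C5, C10, C2, C1 and C9. In this ring, C3 is a ketone carbon bearing O8, C5 bears the nitro group, and C9 is a methylene carbon bonded to C3 and C1.

Geometries from B3LYP-D3(BJ)/def2-SVP; on them electronic energies in the gas phase, barriers from the reactant at its lowest located minimum. +2.0 kcal/mol: by so much this step's barrier moves from B3LYP-D3(BJ)/def2-SVP, 8.9 kcal/mol, to ωB97M-V/def2-TZVP, 10.9 kcal/mol. Over 66 steps of the class, computed alike, that change has a median of +2.7 kcal/mol; its middle eight tenths run from +2.2 kcal/mol to +3.2 kcal/mol: this step lies under the lower end of that span. A next step of this class computed alike: its barrier at B3LYP-D3(BJ)/def2-SVP plus the class's median, give or take 0.5 kcal/mol, is what to expect at ωB97M-V/def2-TZVP: it held in eight of ten or more of these steps. On this step itself 8.9 kcal/mol with the median added gives 11.6 kcal/mol, 0.7 kcal/mol from the 10.9 kcal/mol at ωB97M-V/def2-TZVP: outside that allowance; taken as it is, the barrier at B3LYP-D3(BJ)/def2-SVP misses that at ωB97M-V/def2-TZVP by 2.0 kcal/mol; this step is one of the 66 steps counted.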